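`Cl[C:8]1=[CH:5]C[CH:7]=[CH:9]1.C[CH:3]=[O:4]>>C[C@H:3]1[C@H:5]2C[C@H:7]([CH:9]=[C:8]2Cl)[O:4]1`

`Cl[C:8]1=[CH:5]C[CH:7]=[CH:9]1.FC(F)(F)[CH:3]=[O:4]>>FC(F)(F)[C@@H:3]1[C@@H:5]2C[C@@H:7]([CH:9]=[C:8]2Cl)[O:4]1`

As drawn, from left to right, either reaction is a hetero-Diels-Alder reaction of a diene with a heterodienophile.

The diene is the same in the methyl member and the trifluoromethyl member: a chlorocyclopentadiene, a five-membered carbon ring with one double bond between C5 and C8 and another between C9 and C7. Chlorine sits on C8, and a methylene carbon joins C5 and C7, the two ends of the diene. The partner is an aldehyde with C3 double-bonded to O4: acetaldehyde in the methyl member, trifluoroacetaldehyde in the trifluoromethyl member. The bond changes are identical in the two reactions. C5-C3 forms and C7-O4 forms, one new bond at each end of the diene. No bond breaks outright. C5-C8 drops to a single bond, C9-C7 drops to a single bond, C3-O4 drops to a single bond, and C8-C9 rises to a double bond. The one group that changes is the substituent on C3: methyl in one member, trifluoromethyl in the other. It sits directly on C3, a reacting atom and one end of the new C5-C3 bond. Each product is a bridged bicyclic ether. Its six-membered ring runs C3, O4, C7, C9, C8, C5, and the methylene carbon bridges C5 and C7. Chlorine stays on C8, now double-bonded to C9.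

Two barriers that lie 1.0 kcal/mol or less apart count as too close to call; both members' barriers are counted from the separated molecules; each structure is the one optimised in the gas phase, with the solvent model added by a single-point calculation; the barriers are given in electronic energy, all of them at B3LYP-D3(BJ)/def2-SVP. The members are compared by their exo transition states, and the endo ones are left out.

In the gas phase the calculation gives 17.6 kcal/mol for the methyl member and 6.2 kcal/mol for the trifluoromethyl member, a gap of 11.4 kcal/mol with the trifluoromethyl member as the lower.

The barriers in a conductor-like polarizable continuum model of acetonitrile are 18.5 kcal/mol for the methyl member and 5.7 kcal/mol for the trifluoromethyl member: the trifluoromethyl member has the lower barrier, by 12.8 kcal/mol.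

With the change of medium the methyl member's barrier moves by +0.9 kcal/mol and the trifluoromethyl member's by -0.5 kcal/mol; the gap, the trifluoromethyl member's barrier less the methyl member's, goes from -11.4 kcal/mol to -12.8 kcal/mol: a move of 1.4 kcal/mol.

With 501 pairs of 513 reactions of this class counted, a gap moves by 0.6 kcal/mol in the median where a barrier moves by 0.9 kcal/mol (sizes alone), and by 1.3 kcal/mol or less in eight pairs of ten; 350 of the pairs have a gap that is called in the gas phase: in the conductor-like model of acetonitrile the order is kept in 322 of these, turned round in none and too close to call in 28; the count takes in this pair too.

As for a further pair of this class, the gap in the gas phase stands for the gap in the conductor-like model of acetonitrile, give or take 1.3 kcal/mol in eight cases of ten; a barrier by itself moves by 0.9 kcal/mol in the median, more than a gap (0.6 kcal/mol) but less than twice as far; the 1.3 kcal/mol comes from the spread of the gaps' moves and says nothing of the error of the continuum model.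

Here the gap moves by 1.4 kcal/mol, which is beyond the allowance of 1.3 kcal/mol; and the order stands: the lower barrier is the trifluoromethyl member's in the gas phase and in the conductor-like model of acetonitrile.

How often such an estimate holds was counted on some computed cases of the class; for further cases it may hold less often.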